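The question is which bonds change in the step `C(O)[C@H]1O[C@@H](Cc2c(nc(NC(=O)OC)s2)C)[C@H](O)[C@H:3](O)[C@H:1]1[O:7][C:6](=[O:5])C>>[C@@H]1(CO)[CH:1]=[C:3]([C@H]([C@H](Cc2c(C)nc(s2)NC(=O)OC)O1)O)O.C[C:6]([OH:5])=[O:7]`, what the transition state looks like, and what the step costs in energy.

The reactant holds a six-membered ring with one ring oxygen. The ring carbon C1 carries the acetate through O7, and the acetate carbon C6 bears the carbonyl oxygen O5 and a methyl group. The ring neighbour C3 carries a hydroxyl group and H3. The other ring neighbour of C3 carries a second hydroxyl group, and the other ring neighbour of C1 carries a hydroxymethyl group and is bonded to the ring oxygen. The remaining ring carbon, also bonded to the ring oxygen, holds a methylene link to a thiazole ring with a methyl group and a methyl carbamate group.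

This is a loss of acetic acid from an acetate.

Comparing the two sides, one bond forms and two break: O5-H3 forms, while C1-O7 and C3-H3 break. H3 goes from C3 to O5, the carbonyl oxygen of the acetate, whereas O7 is the oxygen bonded to C1 in the reactant. In acetic acid, C6-O5 becomes a single bond and O7-C6 turns into a double bond. In the ring, C1-C3 becomes double, and C3 keeps its hydroxyl group.

Throughout, bond orders are Wiberg values, by GFN2-xTB. What distance separates H3 from C3 and from O5 at the transition state, how long is C1-O7 there, and how are the acetate and the two ring carbons bonded there?

In the reactant, the two bonds that break appear as C1-O7 at 1.45 Å in the path's first minimum and C3-H3 at 1.09 Å at the start of the path. In the product, acetic acid carries O5-H3 of length 0.98 Å at the path's end. The saddle point has O5-H3 measuring 1.35 Å and C1-O7 at 2.12 Å and C3-H3 at 1.29 Å in the transition state.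

The three drawn bonds there carry a bond order of 0.34 for O5-H3, a bond order of 0.24 for C1-O7 and a bond order of 0.48 for C3-H3. The acetate shows a bond order of 1.40 for C6-O5 and a bond order of 1.49 for O7-C6. Between the two ring carbons stands a bond order of 1.34 for C1-C3.

How high is the step, and where do its products lie?

OrbMol v2 (a neural network potential) produced both energies and geometries. The potential was fitted to ωB97M-V with def2-TZVPD. A small network taught on like steps at the potential's target DFT level adjusted the electronic energies and left the geometries unchanged.

Counting starts at the minimum at the start of the path, with gas-phase electronic energy.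

The computation gives a 52.2 kcal/mol barrier. The barrier belongs to a single initial conformer.

The step comes out with a reaction energy of 5.8 kcal/mol, between the path's two minima, where the products lie together as one complex. The electronic energies hold no zero-point energy, while a hydrogen moves in this step. Not drawn is a hydrogen bond at the start, from a hydroxyl hydrogen to O5. Not drawn is a hydrogen bond at the saddle point and at the end, from a hydroxyl hydrogen to O7.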